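I begin with the drawing: `c12c(ccc([C:9]#[CH:7])c1)C(N(CCCCN1CCN(c3c(OC)cccc3)CC1)CC2)=O.c1cc([N:6]=[N+:2]=[N-:5])ccc1OC>>[cH:7]1[n:6](-c2ccc(cc2)OC)[n:2][n:5][c:9]1-c1ccc2c(CCN(CCCCN3CCN(CC3)c3c(cccc3)OC)C2=O)c1`. C7 is the terminal alkyne carbon and carries one hydrogen. C9 is its partner in the triple bond and carries the aromatic ring of the lactam. The azide runs N6, N2, N5. N6 carries the anisyl ring. N5 is the bare terminal nitrogen. The long tail with the piperazine ring stands on the lactam nitrogen.

Read left to right, the step is a cycloaddition of an azide to a terminal alkyne that gives the 1,4-triazole.

I need two new bonds. C7-N6 forms. C9-N5 forms. In the alkyne I will watch C7-C9. In the azide I will watch N6-N2 and N2-N5.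

What would one expect from the structures? The forecaster was shown the structures, the bonds that change, the method and the questions, and no number. The forecaster reasoned that bending the azide and the alkyne should be the main cost. It thought that little of that cost would be repaid at the transition state, because the alkyne was not strongly activated. The forecaster judged that contacts between the bound partners should be partly lost at the transition state. That loss should make the barrier somewhat higher.

For the geometry, the forecaster expected C7-N6 to be the shorter forming bond, because C7 was unhindered and N6 should carry the larger frontier orbital coefficient. It reasoned that C9 should stabilise developing charge or radical character through its aryl group, so C9-N5 should be the longer forming bond. A neural network potential named OrbMol v2 provided the geometries and energies. The potential imitates ωB97M-V with def2-TZVPD. A small network taught on related steps at the potential's target DFT level corrected both geometries and energies.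

Now I go to the geometry. The two forming bonds show C7-N6 of length 2.08 Å and C9-N5 at 2.19 Å at the transition state. On the terminal carbon, the guess of 2.05 Å for C7-N6 ended up 0.03 Å too short. The guess of 2.24 Å for C9-N5 proved 0.05 Å too long.

I want a second measure. Here GFN2-xTB yielded both the charges and the Wiberg bond orders. The new bonds give C7-N6 with a bond order of 0.27 at the transition state and C9-N5 with a bond order of 0.24. The alkyne gives C7-C9 with a bond order of 2.53. The azide gives N6-N2 with a bond order of 1.42 and N2-N5 with a bond order of 2.10. For comparison I take C7-N6 at 1.35 Å at the path's product end and C9-N5 at 1.36 Å at the product end.

Now I ask how high the step is.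

Barriers are counted from the two partners' complex, as gas-phase electronic energy. I write down an activation barrier of 26.0 kcal/mol. The blind guess of 21.0 kcal/mol for the barrier proved 5.0 kcal/mol too low. The start is one located arrangement of the partners, in one conformer, which need not be the lowest.

One question remains: where does the step finish? I note an energy change of -71.0 kcal/mol between the two end minima.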